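What changes, bond by bond, when this ring with a methyl group and a chlorine gives up its sulfur dioxide, and what barrier belongs to that step?

Let us begin with the drawing: `C[C@@H:1]1[CH:9]=[C:4](Cl)[CH2:5][S:6]1(=O)=O>>C/[CH:1]=[CH:9]/[C:4](Cl)=[CH2:5].O=[S:6]=O`. The step drawn here, read from left to right, is a cheletropic loss of sulfur dioxide from a 3-sulfolene to a diene.

Look at the groups on and next to the atoms involved. S6 carries two oxygens, each drawn with a double bond, and it is bonded to two ring carbons, C1 and C5. C1 bears a methyl group and one hydrogen, and it is a stereocentre as drawn. C5 is a methylene group, with two hydrogens and no other substituent. The rest of the ring runs between these two carbons: C1 is bonded to C9, C9 carries one hydrogen and is doubly bonded to C4, and C4 bears the chlorine and is bonded to C5. The reactant is a five-membered ring of four carbons and one sulfur.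

Now the changes. Two bonds break, C1-S6 and C5-S6. These are the two bonds that hold the sulfur in the ring, so the ring opens and S6 leaves with its two oxygens as sulfur dioxide, bonded to no carbon. Among the carbons, C1-C9 rises to a double bond, C4-C5 rises to a double bond, and C9-C4 drops to a single bond. The open chain has two double bonds joined through C9-C4. The C1-C9 double bond is drawn with the methyl group and C4 on opposite sides, C4 still bears the chlorine, and C5 is now a terminal methylene group.

Both barriers are electronic energies in the gas phase, counted from the reactant at its lowest located minimum, on geometries from B3LYP-D3(BJ)/def2-SVP. The barrier of this step: 30.5 kcal/mol at M06-2X/def2-TZVP; 32.4 kcal/mol at ωB97M-V/def2-TZVP; the move, +1.9 kcal/mol. The class's own record, 477 steps computed alike: a median move of +2.1 kcal/mol, eight of ten from +1.7 kcal/mol to +2.7 kcal/mol: this step lies inside that span. What to allow for on a next step of this class computed alike: 0.6 kcal/mol around the barrier at M06-2X/def2-TZVP with the class's median added, as in eight of ten or more of these steps. Held against this step: the sum, 32.6 kcal/mol, lies 0.2 kcal/mol from the barrier at ωB97M-V/def2-TZVP, 32.4 kcal/mol: inside the allowance.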